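Which bonds have to be made and broken in `O=[C:3]=[CH:2]/[CH:1]=[CH:9]\[CH:8]=[CH:4]\C1CCCC1>>O=[C:3]1[CH:2]=[CH:1][CH:9]=[CH:8][C@H:4]1C1CCCC1`? The step drawn here, read from left to right, is a six-electron ring closure of a dienylketene to a cyclohexa-2,4-dienone.

Begin on the left. What do you see? You have an open chain of six carbons, C3, C2, C1, C9, C8 and C4 in that order, with the ketene at the C3 end, where C3 carries the oxygen. As drawn, C2 and C8 stand cis across C1-C9. And at the other end of the chain? C4 carries one hydrogen and a cyclopentyl group, and that group stands trans to C9 across C8-C4.

Now look to the right. The product is a cyclic ketone with a six-membered ring. What is new in it? C3-C4 forms, and that is the one new bond. What is gone? No bond breaks outright, and every change elsewhere is one of bond order. C3-C2 drops to a single bond, C1-C9 drops to a single bond, and C8-C4 drops to a single bond. In exchange, C2-C1 rises to a double bond, and C9-C8 rises to a double bond. C3 is now the ketone carbon, bonded to C2 and C4 as well as to the oxygen. And C4? You now find four different partners there: hydrogen, the cyclopentyl group, C3 and C8. That makes C4 a stereocentre, drawn with one configuration.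

The comparison is of electronic energies in the gas phase; reaction energies are differences between the minima at the two ends of the path; the geometries come from B3LYP-D3(BJ)/def2-SVP and stay the same at both levels. From B3LYP-D3(BJ)/def2-SVP to B3LYP-D3(BJ)/def2-TZVP this step's reaction energy goes from -28.7 kcal/mol to -25.9 kcal/mol; that is a shift of +2.8 kcal/mol. Within the class, over 67 counted steps, the median shift is +2.7 kcal/mol and eight of ten fall between +2.2 kcal/mol and +3.1 kcal/mol; this step, one of those counted, lies inside that span. With a further step of this class in hand, add 2.7 kcal/mol to its reaction energy at B3LYP-D3(BJ)/def2-SVP to estimate the one at B3LYP-D3(BJ)/def2-TZVP, allowing 0.5 kcal/mol, that span's farthest reach from its median; what the margin covers is the shift's spread among the counted steps, not the error of either level. Worked on this step, -28.7 kcal/mol plus 2.7 kcal/mol makes -26.0 kcal/mol; the calculation at B3LYP-D3(BJ)/def2-TZVP has -25.9 kcal/mol; the difference, 0.1 kcal/mol, is inside the margin.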